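`Cc1cccc([C:3]#[N+:5][S-:1])c1.CO[C:4]#[CH:7]>>CO[c:4]1[c:3](-c2cccc(C)c2)[n:5][s:1][cH:7]1`

`Cc1cccc([C:3]#[N+:5][S-:1])c1.C[C:4]#[CH:7]>>Cc1cccc(-[c:3]2[n:5][s:1][cH:7][c:4]2C)c1`

Taken from left to right as drawn, the one reaction is a 1,3-dipolar cycloaddition of a nitrile sulfide to an alkyne and so is the other.

The methoxy member and the methyl member have the same nitrile sulfide on the left-hand side, `Cc1cccc([C:3]#[N+:5][S-:1])c1`: a benzene ring carries a methyl group and, meta to it, C3, which is triply bonded to N5, with S1 on N5; N5 bears the positive formal charge and S1 the negative one. Beside it stands a terminal alkyne, whose C7 bears hydrogen and whose C4 bears the varied group: `[CH:7]#[C:4]OC` in the methoxy member, `[CH:7]#[C:4]C` in the methyl member. The right-hand side is one molecule in either case, `CO[c:4]1[cH:7][s:1][n:5][c:3]1-c1cccc(C)c1` for the methoxy member and `Cc1cccc(-[c:3]2[n:5][s:1][cH:7][c:4]2C)c1` for the methyl member, with a five-membered ring of three carbons, one nitrogen and one sulfur. This ring has two bonds that the left-hand side lacks, C3-C4 and S1-C7. C3-N5 and C4-C7, drawn triple on the left-hand side, are drawn as ring bonds on the right-hand side, where the two formal charges are absent. The one group changed is the substituent on C4: a methoxy group, attached through its oxygen, in the methoxy member and a methyl group in the methyl member. On the left-hand side it sits on an alkyne carbon whose bonds change; on the right-hand side it sits on that same atom, now a ring carbon with C3 and C7 as neighbours.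

Two reaction energies within 1.0 kcal/mol of each other are too close to call; otherwise the more negative one is named as the lower; the reaction energies compared are electronic ones, for the gas phase; right-hand side less left-hand side, taken between the separate, relaxed molecules of the two sides: that is either member's reaction energy; the four numbers rest on the structures optimised at B3LYP-D3(BJ)/def2-SVP.

The methoxy member has a reaction energy of -85.4 kcal/mol at B3LYP-D3(BJ)/def2-SVP, the methyl member one of -76.2 kcal/mol, so that the methoxy member lies 9.2 kcal/mol lower.

The methoxy member's reaction energy at B3LYP-D3(BJ)/def2-TZVP amounts to -82.0 kcal/mol, the methyl member's to -73.6 kcal/mol; the two differ by 8.4 kcal/mol, with the methoxy member the lower.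

The methyl member's reaction energy less the methoxy member's equals the energy of an exchange on paper, in which the methyl member's reaction runs forwards and the methoxy member's backwards.

From B3LYP-D3(BJ)/def2-SVP to B3LYP-D3(BJ)/def2-TZVP, +3.4 kcal/mol is the shift of the methoxy member's reaction energy and +2.6 kcal/mol that of the methyl member's: the difference goes from +9.2 kcal/mol to +8.4 kcal/mol, a change of 0.8 kcal/mol.

For 363 pairs from 281 reactions of the class, a pair's difference changes by a median of 0.3 kcal/mol, against 2.7 kcal/mol for a reaction energy alone, both as sizes; in eight pairs out of ten the change is 0.7 kcal/mol or less; ranking is possible at B3LYP-D3(BJ)/def2-SVP for 186 pairs: at B3LYP-D3(BJ)/def2-TZVP the ranking comes out the same in 179, opposite in none, too close to call in 7; that count includes this pair.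

For a pair of the class that was not counted, the difference at B3LYP-D3(BJ)/def2-SVP serves as the estimate at B3LYP-D3(BJ)/def2-TZVP, to within 0.7 kcal/mol eight times out of ten; of the 186 ranked pairs the ranking survives in 179; the 0.3 kcal/mol of a difference compares with 2.7 kcal/mol for a reaction energy on its own: at least double; the accuracy of either level is not what these counts test.

The rule, applied to this pair, misses by 0.8 kcal/mol, outside the 0.7 kcal/mol allowed; and the methoxy member keeps the lower reaction energy from B3LYP-D3(BJ)/def2-SVP to B3LYP-D3(BJ)/def2-TZVP.

How often such an estimate holds was counted on some computed cases of the class; for further cases it may hold less often.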